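`CC[N-:8]/[N+:2](C)=[N:6]/C.C1[CH:1]=[CH:9]1`

An ethyl group sits on N8 and a methyl group on N6 of `CC[N-:8]/[N+:2](C)=[N:6]/C`, and a further methyl group sits on N2, the middle atom of this chain of three nitrogens. N8 carries the formal negative charge, N2 carries the formal positive charge, and a double bond joins N2 to N6. The partner, `C1[CH:1]=[CH:9]1`, is a ring of three carbons: C1 and C9 are its two alkene carbons, each bearing one hydrogen, and a methylene group bridges them. The two molecules combine into the single product `CC[N:8]1[N:2](C)[N:6](C)[C@@H:1]2C[C@H:9]12`. The step drawn here, read from left to right, is a 1,3-dipolar cycloaddition of an azimine to an alkene.

N6 and N8 are the two ends of the nitrogen chain, and each of them takes up a bond to one alkene carbon. Two bonds form, N6-C1 and N8-C9. N6-N2 drops to a single bond, and C1-C9 drops to a single bond. The three nitrogens and the two former alkene carbons make up a new five-membered ring, and this ring shares the bond between C1 and C9 with the three-membered ring. The formal charges of N8 and N2 are gone on the product side, which is drawn as a neutral molecule. C1 and C9 are stereocentres in the product, and the drawing gives a defined configuration at both.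

Throughout this class two molecules become one; a reaction energy here is the product side's energy less the reactant side's, taken between the separate, relaxed molecules of the two sides; the level is B3LYP-D3(BJ)/def2-SVP in the gas phase, for geometries and harmonic frequencies too; 298.15 K, every species an ideal gas at 1 atm. A correction of +18.0 kcal/mol leads from this step's reaction energy of -55.7 kcal/mol in electronic energy to -37.7 kcal/mol in free energy. Two molecules end as one, so free motion has turned into vibration: the entropy term alone comes to +14.4 kcal/mol; the remaining +3.6 kcal/mol of the correction comes from zero-point energy and thermal enthalpy. Leaving the class aside and counting all 22,021 computed steps in which two molecules become one, none larger than 28 non-hydrogen atoms, the median correction is +18.1 kcal/mol, four in five from +16.1 kcal/mol to +19.7 kcal/mol; without a class to go by, the estimate is the electronic reaction energy plus 18.1 kcal/mol, give or take 2.0 kcal/mol. The margin is too narrow for some kinds of joining, though, whose correction is only about 15 kcal/mol. +19.0 kcal/mol is the median correction of 232 counted steps of this one class; four in five of them lie from +17.4 kcal/mol to +19.8 kcal/mol; this step's own correction lies inside that range. To estimate the reaction energy in free energy of a further step of this class, add 19.0 kcal/mol to its electronic reaction energy and allow 1.6 kcal/mol (how far that range reaches from its median); it is the correction's spread that the margin measures: how accurate the reaction energy is at this level is another matter. The coarser rule, worked on this step, gives -37.6 kcal/mol where the calculation has -37.7 kcal/mol: 0.1 kcal/mol apart, inside the coarser rule's margin of 2.0 kcal/mol. By the class's median, -55.7 kcal/mol plus 19.0 kcal/mol, the estimate for this step is -36.7 kcal/mol: a gap of 1.0 kcal/mol to the computed -37.7 kcal/mol, inside the class's margin of 1.6 kcal/mol; here the coarser rule comes nearer.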